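The bonds to break, read off `COC(=O)[C@@]1(CO)C[C@:2]2(C)[N:6]=[CH:1][C@H:3]1[N:5]=[N:9]2>>COC(=O)[C@@]1(CO)C[C:2](C)=[N:6][CH:1]=[CH:3]1.[N:5]#[N:9]`, are C2-N9 and N5-C3; none is made between atoms that were apart.

As drawn, from left to right, this step is a retro-Diels-Alder loss of dinitrogen from the bridged adduct of an azine and an alkene or allene.

What is the reactant? It is a bicyclic molecule with bridgeheads C2 and C3, linked by three bridges of two atoms each. One bridge is N9 and N5, joined by a double bond, with N9 on C2 and N5 on C3. The second is N6 and C1, also joined by a double bond, with N6 on C2 and C1 on C3. The third is a methylene group on C2 and a quaternary carbon on C3.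

What sits at these atoms? C2 bears a methyl group, and C3 and C1 bear a hydrogen each. The quaternary carbon next to C3 carries a methyl ester group and a hydroxymethyl group.

Where do N9 and N5 go? With C2-N9 and N5-C3 broken, they leave as dinitrogen, `[N:5]#[N:9]`, in which N9-N5 is drawn as a triple bond.

What remains? The rest is `COC(=O)[C@]1(CO)[CH:3]=[CH:1][N:6]=[C:2](C)C1`, a single six-membered ring with N6 in it. Here C2-N6 rises to a double bond, C3-C1 rises to a double bond, and C1-N6 drops to a single bond. C2 now bears its methyl group, the methylene group and the double bond to N6, while C3 bears its hydrogen, the quaternary carbon and the double bond to C1.

Both barriers start from the reactant at its lowest located minimum; B3LYP-D3(BJ)/def2-SVP, gas phase, is the level of geometries, harmonic frequencies and energies alike; in this class one molecule passes through the saddle point.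

Vibrations keep half a quantum each even at absolute zero: the zero-point energy; its change on the way to the saddle point goes into the barrier.

This step's barrier: 8.9 kcal/mol in electronic energy, 6.8 kcal/mol with zero-point energy; the correction is -2.1 kcal/mol.

Four in five corrections among 562 counted steps of this class fall between -2.0 kcal/mol and -1.7 kcal/mol; the median is -1.9 kcal/mol; the step told here lies under that range.

The electronic barrier of a further step, lowered by 1.9 kcal/mol, estimates the barrier with zero-point energy; the margin, 0.2 kcal/mol, was enough for at least four in five counted steps.

Here: 7.0 kcal/mol with the median correction, 6.8 kcal/mol by the calculation: 0.2 kcal/mol apart, inside the margin; the margin is the longer of that range's two sides from the median, so a step beyond the end nearer the median can still lie inside it.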